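`O=[S:7]1(=O)[CH2:1][CH:9]=[CH:2][C@H:6]1F>>O=[S:7]=O.F/[CH:6]=[CH:2]\[CH:9]=[CH2:1]`

`O=[S:7]1(=O)[CH2:1][CH:9]=[CH:2][C@H:6]1c1ccc(F)cc1>>O=[S:7]=O.Fc1ccc(/[CH:6]=[CH:2]\[CH:9]=[CH2:1])cc1`

Read from left to right, both reactions drawn here are of one class: each is a cheletropic loss of sulfur dioxide from a 3-sulfolene to a diene.

The fluoro member and the 4-fluorophenyl member share one skeleton: a five-membered ring of four carbon atoms and one sulfur atom, with two oxygen atoms doubly bonded to the sulfur. Around the ring, S7 is bonded to the methylene carbon C1 and to the methine carbon C6; C1 is joined to C9, C9 is double-bonded to C2, and C2 is joined to C6. In both reactions the two ring bonds at sulfur break: C1-S7 and C6-S7. No two atoms that stood unbonded in the reactant become bonded. The chain of C1, C9, C2 and C6 stays intact: C1-C9 rises to a double bond, C2-C6 rises to a double bond, and C9-C2 drops to a single bond. The one group that is changed sits on C6, an atom whose bond to S7 breaks: a fluorine atom in the fluoro member, and in the 4-fluorophenyl member a benzene ring attached through carbon, with fluorine on the ring position opposite that attachment. The products of each reaction are sulfur dioxide, holding S7 and both oxygen atoms, and an open-chain diene with the changed group on C6 at one end and the methylene carbon C1 at the other.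

Two barriers that lie 1.0 kcal/mol or less apart count as too close to call; both members' barriers are counted from the reactant at its lowest located minimum; the level B3LYP-D3(BJ)/def2-SVP and the gas phase apply to every barrier here; both kinds of energy rest on the geometries computed at B3LYP-D3(BJ)/def2-SVP, and the harmonic frequencies are computed there too; a zero-point-corrected energy holds the electronic energy and the zero-point energy of the harmonic vibrations.

In electronic energy one finds a barrier of 17.5 kcal/mol for the fluoro member and of 19.2 kcal/mol for the 4-fluorophenyl member, a gap of 1.7 kcal/mol with the fluoro member as the lower.

The fluoro member's barrier stands at 15.7 kcal/mol and the 4-fluorophenyl member's at 17.3 kcal/mol in the zero-point-corrected energy; the fluoro member's is the lower by 1.6 kcal/mol.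

From electronic energy to the zero-point-corrected energy the fluoro member's barrier moves by -1.8 kcal/mol and the 4-fluorophenyl member's by -1.9 kcal/mol; with its sign, as the 4-fluorophenyl member's barrier less the fluoro member's, the gap reads +1.7 kcal/mol and then +1.6 kcal/mol: a move of 0.1 kcal/mol.

For the 397 pairs counted in this class, which 293 reactions make up, the median size of a barrier's move is 1.9 kcal/mol, that of a gap's move 0.2 kcal/mol; 0.3 kcal/mol or less is the move of eight gaps in ten; the order that is called in electronic energy, in 225 pairs, stands in the zero-point-corrected energy in 211, is turned round in none and is too close to call in 14; this pair is one of those counted.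

For a further pair of this class, what the gap is in electronic energy serves as the estimate in the zero-point-corrected energy, and eight of ten stay within 0.3 kcal/mol of that; a single barrier is another matter: its median move, 1.9 kcal/mol, is at least twice the gap's, 0.2 kcal/mol; these numbers are on the change of the kind of energy alone, not on how true the harmonic treatment is.

The gap of this pair moves by 0.1 kcal/mol, which lies within the 0.3 kcal/mol that covers eight cases of ten; the pair's order holds: the fluoro member has the lower barrier in electronic energy and in the zero-point-corrected energy.

How often such an estimate holds was counted on some computed cases of the class; for further cases it may hold less often.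

With the geometries unchanged, a better level, ωB97M-V/def2-TZVP, gives electronic barriers of 31.9 kcal/mol for the fluoro member and 34.5 kcal/mol for the 4-fluorophenyl member.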